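The forecaster could see the structures, the bonds that change, the level and the medium, and it could see no number of the calculation. The step as drawn is `COCc1ccccc1-[c:3]1[n:2][n:4][n:1](C)[n:9]1>>COCc1ccccc1[C:3]#[N+:9][N-:1]C.[N:2]#[N:4]`. The step drawn here, read from left to right, is a loss of dinitrogen from a 2,5-disubstituted tetrazole to a nitrile imine. The ring has five atoms: C3, N2, N4, N1 and N9. C3 bears the aryl group, whose ortho position holds a methoxymethyl group, and N1 bears the methyl group. C3-N2 and N1-N4 break, N2 and N4 leave as dinitrogen, and C3, N9 and N1 stay joined. None of this tells how much the step costs or how long the two breaking bonds are at the top of the path.

The forecaster reasoned that unravelling the ring would cost its stabilisation and the stretching of two ring bonds. It thought that the triple bond forming between N2 and N4 and the new triple bond developing at C3-N9 would offset that cost. Because a stable ring would become a high-energy nitrile imine plus a small gas, the forecaster expected the step to cost energy overall. It judged that the transition state should therefore lie on the product side and be late, with both breaking bonds extended and the dinitrogen unit already contracting. The forecaster mistook C3-N2 for the weaker of the breaking ring bonds, which is really the nitrogen-nitrogen bond N1-N4, and assumed that carbon could carry partial charge more easily. It expected C3-N2 to stretch further at the saddle point than N1-N4. From that balance the forecaster inferred a figure for the barrier. It guessed a distance for each breaking bond as well.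

A sceptic starts by asking what kind of path this is. Along the path the bonds change in one stage, and the optimised structure at the top has a single imaginary frequency of 417i cm-1. Then come the energies, and their terms must be fixed: what follows is electronic energy at ωB97M-V/def2-TZVP on geometries from B3LYP-D3(BJ)/def2-SVP in the gas phase wherever nothing else is named, with each barrier counted from the minimum at the reactant end of the path. The overall cost is the plainest question, and the calculation gives a reaction energy of 23.8 kcal/mol in electronic energy between the minima at the two ends of the path at ωB97M-V/def2-TZVP//B3LYP-D3(BJ)/def2-SVP in the gas phase. And the top of the climb? The step has a barrier in electronic energy above the minimum at the reactant end of the path at ωB97M-V/def2-TZVP//B3LYP-D3(BJ)/def2-SVP in the gas phase that comes to 50.3 kcal/mol. The blind forecast of 44.0 kcal/mol for the barrier in electronic energy above the minimum at the reactant end of the path at ωB97M-V/def2-TZVP//B3LYP-D3(BJ)/def2-SVP in the gas phase was 6.3 kcal/mol too low.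

Next, how long is each breaking bond at the top? The ring starts with C3-N2 measuring 1.36 Å at the reactant end of the path, and the saddle point has C3-N2 measuring 1.82 Å at the transition state. The forecast of 2.15 Å for C3-N2 was 0.33 Å too long. The other breaking bond needs the same two numbers: the ring has N1-N4 measuring 1.33 Å at the reactant end of the path, and the saddle point has N1-N4 measuring 2.13 Å at the transition state. The forecast of 1.95 Å for N1-N4 was 0.18 Å too short. What does the motion across the saddle point consist of? C3-N2 makes up 79% of the stretching of the two breaking bonds in the imaginary mode, and N1-N4 makes up 21% of the stretching of the two breaking bonds in the imaginary mode.

Distances leave the bonding itself open, so two further measures are needed. By bond order is meant the Wiberg bond order in the IAO basis, by charge the IAO charge, at B3LYP-D3(BJ)/def2-SVP. The saddle point has a C3-N2 bond order of 0.52 at the transition state and an N1-N4 bond order of 0.34. For two of the ring bonds that stay, the same structure has a C3-N9 bond order of 1.85 and an N4-N2 bond order of 2.50. What do the charges on the atoms of the breaking bonds do? N1 carries 0.15 e on N1 at the reactant end of the path and then -0.17 e on N1 at the transition state, and N2 carries -0.22 e on N2 at the reactant end of the path and then -0.07 e on N2 at the transition state.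

One question remains: where on the path does the saddle point stand? C3-N2 stands at 62% of its change in bond order, and N1-N4 stands at 74% of its change in bond order. On average the two breaking bonds stand at 68% of their change in bond order. The blind forecast that the transition state would be late holds: this is a late transition state.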